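What does the step `CC[C:2](C)=[N+:6]=[N-:8].CS[C:4]#[CH:5]>>CC[C@@:2]1(C)[N:6]=[N:8][CH:5]=[C:4]1SC` make and break, and what stands at its reacting atoms on each side?

C2-C4 and N8-C5 have to be made, and no bond has to be broken outright, while C2-N6 drops to a single bond and the triple bond C4-C5 becomes a double bond.

The step drawn here, read from left to right, is a 1,3-dipolar cycloaddition of a diazo compound to an alkyne.

The diazo compound `CC[C:2](C)=[N+:6]=[N-:8]` has C2 as its carbon end, bearing a methyl group and an ethyl group and doubly bonded to N6; N6 carries the formal positive charge and the terminal N8 the formal negative charge. The alkyne `[CH:5]#[C:4]SC` is terminal: C5 bears a hydrogen, and C4 bears a methylsulfanyl group through its sulfur. The product `CC[C@@:2]1(C)[N:6]=[N:8][CH:5]=[C:4]1SC` is a five-membered ring of three carbons and two nitrogens, with no formal charges. C2-C4 joins the diazo carbon to the sulfur-bearing alkyne carbon, and N8-C5 joins the terminal nitrogen to the alkyne carbon that bears the hydrogen. In the product C2 has four single bonds, to the methyl group, the ethyl group, N6 and C4, and it is drawn with one defined configuration. The ring's other double bond joins N6 to N8.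

Reaction energies are differences between the separate, relaxed molecules of the two sides; one set of geometries, optimised at B3LYP-D3(BJ)/def2-SVP, serves both levels; the comparison is of electronic energies in the gas phase. This step's reaction energy reads -62.3 kcal/mol at B3LYP-D3(BJ)/def2-SVP and -64.3 kcal/mol at ωB97M-V/def2-TZVP: the reaction energy shifts by -2.0 kcal/mol. In this class, with 479 steps counted, shifts run from -4.2 kcal/mol to -0.6 kcal/mol in eight cases of ten, with a median of -2.4 kcal/mol; this step, one of those counted, lies inside that span. With a further step of this class in hand, its reaction energy at B3LYP-D3(BJ)/def2-SVP less 2.4 kcal/mol stands for the one at ωB97M-V/def2-TZVP, allowing 1.8 kcal/mol (how far that span reaches from its median); it is the shift's spread that the margin measures: how near either level comes to the true value is another matter. Worked on this step, -62.3 kcal/mol less 2.4 kcal/mol makes -64.7 kcal/mol; the calculation at ωB97M-V/def2-TZVP has -64.3 kcal/mol; the difference, 0.4 kcal/mol, is inside the margin.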